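What can be read off the drawings before any number is trusted? The vinyl member runs as `C=C/[CH:7]=[N+:9](\C)[CH2-:3].C[C:6](CC#N)=[CH2:5]>>C=C[C@H:7]1[N:9](C)[CH2:3][C@:6](C)(CC#N)[CH2:5]1`. Here the dipole `C=C/[CH:7]=[N+:9](/[CH2-:3])C` meets the alkene `[CH2:5]=[C:6](C)CC#N`. C7-C5 and C3-C6 form. The product carries a ring of five atoms. In the dipole, C7 bears a vinyl group, C3 is a methylene end, and N9 carries a methyl group. On the alkene, C6 bears a methyl group and a cyanomethyl group, while C5 is a methylene end. The methyl member has the dipole `[CH2-:3]/[N+:9](C)=[CH:7]/C` and the same alkene. One group differs: the one on C7, an atom that takes up the new bond to C5.

What should that one group do? The forecaster reasoned that a vinyl group would spread the charge of the dipole over a longer chain and stabilise the separated molecule. It expected C7 to pyramidalise at the transition state and to give up that delocalisation. The forecaster thought the partly formed bond at C7 would pay back less than the separated dipole had gained. The forecaster expected the methyl member to have the lower barrier, and it also guessed a size for the gap.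

Here the level is ωB97M-V/def2-TZVP//B3LYP-D3(BJ)/def2-SVP in the gas phase, energies are told in electronic energy and a barrier is measured from the separated molecules, save where something else is named. The blind forecast that the methyl member would have the lower barrier holds: the barrier in electronic energy above the separated molecules at ωB97M-V/def2-TZVP//B3LYP-D3(BJ)/def2-SVP in the gas phase for the methyl member, -3.8 kcal/mol, is lower than that for the vinyl member, -0.3 kcal/mol. As to the size of the gap, the blind forecast of 1.5 kcal/mol for the gap by which the methyl member would lie below the other, both barriers taken in electronic energy above the separated molecules at ωB97M-V/def2-TZVP//B3LYP-D3(BJ)/def2-SVP in the gas phase, came out 2.0 kcal/mol too small, which counts as a hit. Set from one member to the other, the barrier in electronic energy above the separated molecules at ωB97M-V/def2-TZVP//B3LYP-D3(BJ)/def2-SVP in the gas phase of the methyl member lies 3.5 kcal/mol below that of the vinyl member. Does the order of the two members hang on the method? The barrier in electronic energy above the separated molecules at B3LYP-D3(BJ)/def2-SVP in the gas phase for the methyl member, -6.7 kcal/mol, is lower than that for the vinyl member, -2.7 kcal/mol.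

The transition states come next. The changed group sits on C7. The bond to ask about is C7-C5. In the optimised structures, C7-C5 at the transition state of the methyl member, 2.52 Å, is longer than that bond at the transition state of the vinyl member, 2.44 Å. And at the other end of the dipole, where nothing was changed? C3-C6 at the transition state of the vinyl member, 2.39 Å, is shorter than that bond at the transition state of the methyl member, 2.59 Å.

What do the bond orders add to these lengths? By bond order is meant the Wiberg bond order in the IAO basis, at B3LYP-D3(BJ)/def2-SVP. On that measure, the mean share of their change in bond order that the two forming bonds have made at the transition state of the vinyl member, 27%, is larger than that at the transition state of the methyl member, 20%. Which of the two bonds has come further within each member? At the transition state of the vinyl member, C3-C6 and C7-C5 are about equally far along, and C7-C5 and C3-C6 are about equally far along at the transition state of the methyl member. How evenly do the two bonds change? The synchronicity at the transition state of the vinyl member, 0.95, and that at the transition state of the methyl member, 0.99, are about the same. Where on the path does each saddle point stand? The transition state is early in both members.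

Where does the step end? The reaction energy in electronic energy between the separate, relaxed molecules of the two sides at ωB97M-V/def2-TZVP//B3LYP-D3(BJ)/def2-SVP in the gas phase for the vinyl member, -70.4 kcal/mol, is higher than that for the methyl member, -78.8 kcal/mol.

Does the barrier go along with the C3-C6 distance in this pair?

In this pair the lower barrier in electronic energy above the separated molecules at ωB97M-V/def2-TZVP//B3LYP-D3(BJ)/def2-SVP in the gas phase goes with the longer C3-C6 distance at the transition state.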